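Trust nothing yet; read the drawing. In `[BH3-:7][NH3+:4]`, B7 carries a formal negative charge and bears H7 and two further hydrogens, and N4, bonded to B7, carries a formal positive charge and bears H4 and two further hydrogens. In `COC[C:8](c1ccccc1Cl)=[O:5]`, C8 holds O5 by a double bond; its other two neighbours are a methylene carrying a methoxy group and a benzene ring with a chlorine on the carbon next to the point of attachment. The full change as drawn is `[BH3-:7][NH3+:4].COC[C:8](c1ccccc1Cl)=[O:5]>>[BH2:7][NH2:4].COC[C@@H:8](c1ccccc1Cl)[OH:5]`. As drawn, from left to right, this step is a transfer of two hydrogens from an amine borane to a carbonyl group. So H7 must leave B7 for C8, and H4 must leave N4 for O5. The bonds B7-H7 and H4-N4 break, the bonds H7-C8 and H4-O5 form, and C8-O5 drops to a single bond.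

The drawing stops there: the heights and the timing have to come from the calculation. Unless something else is named, an energy here is an electronic energy at B3LYP-D3(BJ)/def2-SVP in the gas phase, and a barrier is counted from the complex of the two partners. Bond orders are Wiberg bond orders in the IAO basis.

Begin with the atoms that have to meet, H4 with O5 and H7 with C8: how far apart are they on the way up, and where does the energy stand? 2% into the stretch of the path in which the bonds change, the electronic energy at B3LYP-D3(BJ)/def2-SVP in the gas phase stands at 5.7 kcal/mol above the complex of the two partners; H4-O5 is 1.88 Å long (bond order 0.05), H7-C8 is 2.16 Å long (0.04), H4-N4 is 1.03 Å long (0.85), B7-H7 is 1.22 Å long (0.92).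

Where on that stretch does the transition state lie? The transition state lies at 47% of the stretch of the path in which the bonds change. How high does it stand? The calculation finds a barrier in electronic energy above the complex of the two partners at B3LYP-D3(BJ)/def2-SVP in the gas phase that comes to 12.0 kcal/mol. Beside it stands a barrier in electronic energy above the complex of the two partners at ωB97M-V/def2-TZVP//B3LYP-D3(BJ)/def2-SVP in the gas phase that comes to 14.6 kcal/mol.

How far have the bonds of the drawing come at that saddle point? The four forming and breaking bonds have made 37% of their change in bond order at the transition state, on average: by that measure (under 40% early, over 60% late) it is early; where it lies on the way, in per cent of the stretch, is another measure. An average can hide a straggler. Is H4-N4 really as far along there as B7-H7? At the transition state, H4-N4 is less advanced than B7-H7. And H4-O5 against B7-H7? At the transition state, H4-O5 is less advanced than B7-H7. Do H4-N4 and H4-O5 part company anywhere along the path? Along the path H4-O5 and H4-N4 change together. Along the path the bonds change in one stage.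

And the two bonds at H7, B7-H7 and H7-C8: where do they reach the middle of their change? B7-H7 reaches half of its change at 48% of the stretch of the path in which the bonds change, and H7-C8 reaches half of its change at 49% of that stretch.

Look once more at H4-O5, H7-C8, H4-N4 and B7-H7: what do they measure at the next point? 50% into the stretch of the path in which the bonds change, the electronic energy at B3LYP-D3(BJ)/def2-SVP in the gas phase stands at 11.7 kcal/mol above the complex of the two partners; H4-O5 is 1.36 Å long (bond order 0.31), H7-C8 is 1.32 Å long (0.49), H4-N4 is 1.17 Å long (0.58), B7-H7 is 1.41 Å long (0.43). At 50% of that stretch the path is not yet at its end: the energy there lies 28.1 kcal/mol above the minimum at the product end of the path. The calculation gives a reaction energy of -16.4 kcal/mol in electronic energy between the minima at the two ends of the path at B3LYP-D3(BJ)/def2-SVP in the gas phase.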